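`CC(C)=[S:3].C1CC1[C:9](=[O:4])[O:6][OH:2]`

How high is the barrier when this peracid hands an oxygen to the sulfur, and what does that number really count?

Let us begin with what is drawn. The sulfur S3 is doubly bonded to a carbon that carries two methyl groups. In the partner, a cyclopropyl ring sits on C9, and C9 bears the carbonyl oxygen O4 and the oxygen O6. O6 is bonded to O2, and O2 carries H2. The reaction is `CC(C)=[S:3].C1CC1[C:9](=[O:4])[O:6][OH:2]>>CC(C)=[S:3]=[O:2].C1CC1[C:9]([OH:4])=[O:6]`. The step drawn here, read from left to right, is an oxidation of a thiocarbonyl compound at sulfur to a sulfine (a thiocarbonyl oxide) by a peracid. Reading the two sides, S3-O2 and H2-O4 form, while O2-H2 and O2-O6 break. O6-C9 gains double-bond character and C9-O4 drops to a single bond.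

Before any number, consider what the structures suggested to a forecaster. The forecaster reasoned that the carbon-sulfur double bond was weak and polarizable. It reasoned that the two methyl groups would push electron density onto sulfur. Attack on the peroxide oxygen should then be easier than for an ordinary alkene. The forecaster expected attraction between the partners to lower the apparent height a little. It reasoned that a weak peroxide bond gave way to a strong, polar sulfur-oxygen bond, and it expected the step to release a great deal of energy.

Now we can turn to the calculation. What follows is electronic energy at ωB97M-V/def2-TZVP on geometries from B3LYP-D3(BJ)/def2-SVP in the gas phase, with each barrier counted from the separated molecules, wherever nothing else is named. The saddle point stands at a 17.2 kcal/mol barrier at ωB97M-V/def2-TZVP//B3LYP-D3(BJ)/def2-SVP in the gas phase, in electronic energy, above the separated molecules. The blind forecast of 10.0 kcal/mol for the barrier in electronic energy above the separated molecules at ωB97M-V/def2-TZVP//B3LYP-D3(BJ)/def2-SVP in the gas phase turned out 7.2 kcal/mol too low.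

Next, ask where the count starts. The two partners can first settle into a complex, a minimum of its own at the reactant end of the path. The same saddle point then carries a 22.4 kcal/mol barrier at ωB97M-V/def2-TZVP//B3LYP-D3(BJ)/def2-SVP in the gas phase, in electronic energy, above the complex of the two partners. Counted from the complex of the two partners the barrier in electronic energy at B3LYP-D3(BJ)/def2-SVP in the gas phase is 9.8 kcal/mol higher than counted from the separated molecules. The depth of the complex is no sharp number here: in a double-zeta basis close partners borrow each other's basis functions, and that lowers both the complex and the transition state by a few kcal/mol against the separated molecules.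

Now keep the structures and change the method behind the energy. On the geometries optimised at B3LYP-D3(BJ)/def2-SVP, the saddle point's and those of the minima on both sides, the barrier in electronic energy above the separated molecules in the gas phase comes to 5.9 kcal/mol at B3LYP-D3(BJ)/def2-SVP, 9.8 kcal/mol at B3LYP/6-31G(d), 14.6 kcal/mol at ωB97X-D/6-311+G(d,p) and 17.2 kcal/mol at ωB97M-V/def2-TZVP. Two of these steps can be written as shifts. In electronic energy in the gas phase, the change from B3LYP-D3(BJ)/def2-SVP to B3LYP/6-31G(d)//B3LYP-D3(BJ)/def2-SVP raises the barrier, counted from the separated molecules, by 3.9 kcal/mol. In electronic energy in the gas phase, the change from B3LYP-D3(BJ)/def2-SVP to ωB97X-D/6-311+G(d,p)//B3LYP-D3(BJ)/def2-SVP raises the barrier, counted from the separated molecules, by 8.7 kcal/mol.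

The surroundings come last. The barrier, counted from the separated molecules, falls by 1.5 kcal/mol on the way from the gas phase into a conductor-like polarizable continuum model of acetonitrile, at B3LYP-D3(BJ)/def2-SVP, in electronic energy. The barrier, counted from the separated molecules, moves by 0.1 kcal/mol on the way from the gas phase into the SMD (solvation model based on density) continuum model of acetonitrile, at B3LYP-D3(BJ)/def2-SVP, in electronic energy: the two values count as about the same. Two further cases remain. The barrier, counted from the separated molecules, moves by 0.7 kcal/mol on the way from the gas phase into a conductor-like polarizable continuum model of toluene, at B3LYP-D3(BJ)/def2-SVP, in electronic energy: the two values count as about the same. The barrier, counted from the separated molecules, moves by 0.5 kcal/mol on the way from the gas phase into the SMD (solvation model based on density) continuum model of toluene, at B3LYP-D3(BJ)/def2-SVP, in electronic energy: the two values count as about the same.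

Finally, let us see where the step leads. The step delivers a reaction energy of -50.5 kcal/mol at ωB97M-V/def2-TZVP//B3LYP-D3(BJ)/def2-SVP in the gas phase, in electronic energy, between the separate, relaxed molecules of the two sides. The blind forecast of -52.0 kcal/mol for the reaction energy in electronic energy between the separate, relaxed molecules of the two sides at ωB97M-V/def2-TZVP//B3LYP-D3(BJ)/def2-SVP in the gas phase turned out 1.5 kcal/mol too low, which counts as a hit. The path spans a reaction energy of -54.8 kcal/mol at ωB97M-V/def2-TZVP//B3LYP-D3(BJ)/def2-SVP in the gas phase, in electronic energy, between the minima at the two ends of the path. It also spans a reaction energy of -44.0 kcal/mol at B3LYP-D3(BJ)/def2-SVP in the gas phase, in electronic energy, between the minima at the two ends of the path.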